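Start with what sits on the reacting atoms in `Cl[CH2:2]/[CH:3]=[CH:7]\[CH:1]=[CH2:5]`. C2 carries the chlorine, the hydrogen H2 and the link to C3. C3 and C7 share a double bond drawn cis, C7 is joined to C1, and C1 has a double bond to the terminal methylene carbon C5. The product is `Cl/[CH:2]=[CH:3]\[CH:7]=[CH:1]/[CH3:5]`, where C5 has become a methyl group and the chlorine stands on a double-bond carbon.

The bookkeeping is short. H2-C2 breaks. H2-C5 forms. C2-C3 rises to a double bond, and C7-C1 rises to a double bond. C3-C7 drops to a single bond, and C1-C5 drops to a single bond. The hydrogen changes ends and the two double bonds each slide along the chain by one place.

From the structures alone, the forecaster reasoned that the cis arrangement should already bring C2 and C5 near each other. It reasoned that the chlorine would make H2 easier to lift off C2, and that the product should be somewhat more stable with chlorine conjugated to the diene. The forecaster concluded that this would trim the barrier a little against that of the parent pentadiene shift. The forecaster argued that the chlorine should let H2-C2 weaken ahead of the making of H2-C5, since the terminal methylene was thought to be a poorer acceptor until the double bonds had begun to reorganise. The forecaster pictured the hydrogen roughly midway between the two carbons at the saddle point, so the transition state should be central. With no intermediate in view, it expected the path to run in one stage.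

Now to the computed path, with two conventions set down beforehand. On energies, what follows is electronic energy at B3LYP-D3(BJ)/def2-SVP in the gas phase wherever nothing else is named, with each barrier counted from the minimum at the reactant end of the path. On the bonding, by bond order is meant the Wiberg bond order in the IAO basis, by charge the IAO charge.

The place to look at the reactant end is H2 and its distance to each of the two carbons. 4% into the stretch of the path in which the bonds change, the electronic energy at B3LYP-D3(BJ)/def2-SVP in the gas phase stands at 14.6 kcal/mol above the minimum at the reactant end of the path; H2-C5 is 1.99 Å long (bond order 0.06), H2-C2 is 1.11 Å long (0.88).

What is the height of the top, and where does it lie? The calculation finds a 35.2 kcal/mol barrier in electronic energy above the minimum at the reactant end of the path at B3LYP-D3(BJ)/def2-SVP in the gas phase. A single-point energy on the same geometry comes out as a 39.4 kcal/mol barrier in electronic energy above the minimum at the reactant end of the path at ωB97M-V/def2-TZVP//B3LYP-D3(BJ)/def2-SVP in the gas phase. As for the number, the blind forecast of 34.0 kcal/mol for the barrier in electronic energy above the minimum at the reactant end of the path at B3LYP-D3(BJ)/def2-SVP in the gas phase came out 1.2 kcal/mol too low, which counts as a hit. On the location, the transition state comes at 49% of the stretch of the path in which the bonds change. The blind forecast that the transition state would be central holds: judged by how far the bond changes have come, the transition state is central.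

Do the two bonds to H2 change one by one? H2-C2 reaches half of its change at 48% of the stretch of the path in which the bonds change, and H2-C5 reaches half of its change at 49% of that stretch. The sequence: the blind forecast that H2-C2 would change before H2-C5 along the path stays open: the calculation does not settle it.

Next comes the product end, where the same two distances from H2 are again the thing to check. 98% into the stretch of the path in which the bonds change, the electronic energy at B3LYP-D3(BJ)/def2-SVP in the gas phase stands at 16.6 kcal/mol above the minimum at the reactant end of the path; H2-C5 is 1.11 Å long (bond order 0.90), H2-C2 is 2.08 Å long (0.05).

Concerning the shape of the whole path, the blind forecast that the path would run in one stage holds: the path has a single stage.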